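Let me look at what is drawn: `N#C[C:7]#[N+:6][O-:3].CSC1=CC(=O)[CH:9]=[CH:1]C1=O>>CSC1=CC(=O)[C@H:9]2[C:7](C#N)=[N:6][O:3][C@H:1]2C1=O`

C7 carries a cyano group and is triply bonded to N6. N6 is bonded to O3; N6 bears the formal positive charge and O3 the formal negative one. On the other partner, C9 and C1 are the two carbons of a double bond inside a six-membered ring. Each of them is bonded to a ring carbonyl carbon. The carbonyl beside C1 leads to the ring carbon that bears the methylthio group. The carbonyl beside C9 leads to the other carbon of the second ring double bond.

The step drawn here, read from left to right, is a 1,3-dipolar cycloaddition of a nitrile oxide to an alkene.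

Now I read the bonds. C7-C9 forms, O3-C1 forms, and C9-C1 drops to a single bond. In the product, C7 is bonded to the cyano group and to C9, and doubly to N6. At the saddle point, the reacting atoms C7, N6, O3, C1 and C9 form a ring of five atoms.

I fix my questions here. How high is the barrier? What does it come to at each level, and how far does each value stand from the value at the geometry's own level? What reaction energy goes with each level?

The saddle point and the minima on both sides were optimised at B3LYP-D3(BJ)/def2-SVP. Every other level is a single point on those geometries. What follows is electronic energy at B3LYP-D3(BJ)/def2-SVP in the gas phase, with each barrier counted from the separated molecules, wherever nothing else is named. I start at the geometry's own level, where the calculation gives an 8.8 kcal/mol barrier in electronic energy above the separated molecules at B3LYP-D3(BJ)/def2-SVP in the gas phase. The step carries a -31.6 kcal/mol reaction energy in electronic energy between the separate, relaxed molecules of the two sides at B3LYP-D3(BJ)/def2-SVP in the gas phase.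

Now the other levels, one at a time. I keep the basis set of the geometry's level and take PBE0-D3(BJ)/def2-SVP. The saddle point stands at an 8.9 kcal/mol barrier in electronic energy above the separated molecules at PBE0-D3(BJ)/def2-SVP//B3LYP-D3(BJ)/def2-SVP in the gas phase. The two sides are separated by a -38.5 kcal/mol reaction energy in electronic energy between the separate, relaxed molecules of the two sides at PBE0-D3(BJ)/def2-SVP//B3LYP-D3(BJ)/def2-SVP in the gas phase. Set against B3LYP-D3(BJ)/def2-SVP, PBE0-D3(BJ)/def2-SVP//B3LYP-D3(BJ)/def2-SVP moves the barrier, counted from the separated molecules, by 0.1 kcal/mol: the two values count as about the same; both barriers are in electronic energy in the gas phase.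

I turn to the other basis set, and M06-2X/def2-TZVP is my next stop. Here I write down a 16.1 kcal/mol barrier in electronic energy above the separated molecules at M06-2X/def2-TZVP//B3LYP-D3(BJ)/def2-SVP in the gas phase. Beside it goes a -37.3 kcal/mol reaction energy in electronic energy between the separate, relaxed molecules of the two sides at M06-2X/def2-TZVP//B3LYP-D3(BJ)/def2-SVP in the gas phase. Set against B3LYP-D3(BJ)/def2-SVP, M06-2X/def2-TZVP//B3LYP-D3(BJ)/def2-SVP raises the barrier, counted from the separated molecules, by 7.3 kcal/mol; both barriers are in electronic energy in the gas phase.

On to ωB97X-D/def2-TZVP. The step now has a 15.3 kcal/mol barrier in electronic energy above the separated molecules at ωB97X-D/def2-TZVP//B3LYP-D3(BJ)/def2-SVP in the gas phase. Its two sides stand apart by a -36.2 kcal/mol reaction energy in electronic energy between the separate, relaxed molecules of the two sides at ωB97X-D/def2-TZVP//B3LYP-D3(BJ)/def2-SVP in the gas phase. Set against B3LYP-D3(BJ)/def2-SVP, ωB97X-D/def2-TZVP//B3LYP-D3(BJ)/def2-SVP raises the barrier, counted from the separated molecules, by 6.5 kcal/mol; both barriers are in electronic energy in the gas phase.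

One level remains, ωB97M-V/def2-TZVP. The saddle point comes out at a 12.4 kcal/mol barrier in electronic energy above the separated molecules at ωB97M-V/def2-TZVP//B3LYP-D3(BJ)/def2-SVP in the gas phase. With it I note a -42.0 kcal/mol reaction energy in electronic energy between the separate, relaxed molecules of the two sides at ωB97M-V/def2-TZVP//B3LYP-D3(BJ)/def2-SVP in the gas phase. Set against B3LYP-D3(BJ)/def2-SVP, ωB97M-V/def2-TZVP//B3LYP-D3(BJ)/def2-SVP raises the barrier, counted from the separated molecules, by 3.6 kcal/mol; both barriers are in electronic energy in the gas phase.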